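How high is the barrier of this step, and which of its numbers should I quote?

Start with what the drawing shows: `Cl[C:5]1=[CH:2][CH:9]=[CH:1]CC1.C[C:6]#[C:4]C#N>>C[C:6]1=[C:4](C#N)[C@H:1]2CC[C@:5]1(Cl)[CH:2]=[CH:9]2`. The chlorine sits on C5, at one end of the four-carbon run C5, C2, C9, C1. C1, at the other end, carries a hydrogen. In the alkyne, C4 bears the cyano group and C6 bears the methyl group. Two bonds form, C5-C6 and C1-C4. C2-C9 rises to a double bond, C5-C2 and C9-C1 drop to a single bond, and C4-C6 drops from a triple to a double bond. As drawn, from left to right, this step is a Diels-Alder reaction with an alkyne as the dienophile.

Now think about the height before seeing any number. The forecaster reasoned that the ring would hold the diene ends in place, so no conformational penalty would be paid. The cyano group on C4 should make the alkyne a competent partner, and the methyl group on C6 should push back mildly. The forecaster judged that the pairing drawn here was the electronically less natural one. That pairing, and a new bond between two substituted carbons, should raise the barrier above that of an ideal activated alkyne. For the overall energy, the forecaster reasoned that two pi bonds would be traded for two sigma bonds, and that the bridged frame and the bridgehead chlorine would trim the energy gained.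

Now we need a convention: here the level is ωB97M-V/def2-TZVP//B3LYP-D3(BJ)/def2-SVP in the gas phase, energies are told in electronic energy and a barrier is measured from the separated molecules, save where something else is named. The calculation finds a barrier that comes to 22.4 kcal/mol above the separated molecules, in electronic energy at ωB97M-V/def2-TZVP//B3LYP-D3(BJ)/def2-SVP in the gas phase. The blind forecast of 21.0 kcal/mol for the barrier in electronic energy above the separated molecules at ωB97M-V/def2-TZVP//B3LYP-D3(BJ)/def2-SVP in the gas phase was 1.4 kcal/mol too low, which counts as a hit.

That is one count of the saddle point, and the starting point can change. Seen from the complex, the same saddle point carries a barrier that comes to 27.6 kcal/mol above the complex of the two partners, in electronic energy at ωB97M-V/def2-TZVP//B3LYP-D3(BJ)/def2-SVP in the gas phase. How far apart do the two zeros lie? Counted from the complex of the two partners the barrier in electronic energy at B3LYP-D3(BJ)/def2-SVP in the gas phase is 7.6 kcal/mol higher than counted from the separated molecules. One caution: in a basis of this size each partner borrows the other's basis functions once the two are close, which lowers the complex and the transition state by a few kcal/mol against the separated molecules (basis-set superposition).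

Next, keep the geometries and change the method. Side by side, the barrier in electronic energy above the separated molecules in the gas phase, always with the saddle point and the minima on both sides as optimised at B3LYP-D3(BJ)/def2-SVP, comes to 16.5 kcal/mol at B3LYP-D3(BJ)/def2-SVP, 20.4 kcal/mol at M06-2X/6-311+G(d,p), 23.3 kcal/mol at ωB97X-D/6-311+G(d,p), 21.8 kcal/mol at ωB97X-D/def2-SVP and 22.4 kcal/mol at ωB97M-V/def2-TZVP. Take the shifts one at a time. With B3LYP-D3(BJ)/def2-SVP as the reference, M06-2X/6-311+G(d,p)//B3LYP-D3(BJ)/def2-SVP gives a barrier, counted from the separated molecules, that is 3.9 kcal/mol higher, in electronic energy in the gas phase. Next, with B3LYP-D3(BJ)/def2-SVP as the reference, ωB97X-D/6-311+G(d,p)//B3LYP-D3(BJ)/def2-SVP gives a barrier, counted from the separated molecules, that is 6.8 kcal/mol higher, in electronic energy in the gas phase. Then, with B3LYP-D3(BJ)/def2-SVP as the reference, ωB97X-D/def2-SVP//B3LYP-D3(BJ)/def2-SVP gives a barrier, counted from the separated molecules, that is 5.3 kcal/mol higher, in electronic energy in the gas phase.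

Solvent comes last. For acetonitrile, the barrier, counted from the separated molecules, moves by 0.7 kcal/mol on the way from the gas phase into a conductor-like polarizable continuum model of acetonitrile, at B3LYP-D3(BJ)/def2-SVP, in electronic energy: the two values count as about the same, and the barrier, counted from the separated molecules, rises by 1.5 kcal/mol on the way from the gas phase into the SMD (solvation model based on density) continuum model of acetonitrile, at B3LYP-D3(BJ)/def2-SVP, in electronic energy. For toluene, the barrier, counted from the separated molecules, moves by 0.4 kcal/mol on the way from the gas phase into a conductor-like polarizable continuum model of toluene, at B3LYP-D3(BJ)/def2-SVP, in electronic energy: the two values count as about the same, and the barrier, counted from the separated molecules, rises by 1.9 kcal/mol on the way from the gas phase into the SMD (solvation model based on density) continuum model of toluene, at B3LYP-D3(BJ)/def2-SVP, in electronic energy.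

Finally, where does the step lead? The path ends with a -46.5 kcal/mol reaction energy between the minima at the two ends of the path, in electronic energy at ωB97M-V/def2-TZVP//B3LYP-D3(BJ)/def2-SVP in the gas phase. The same two ends show a -41.4 kcal/mol reaction energy between the minima at the two ends of the path, in electronic energy at B3LYP-D3(BJ)/def2-SVP in the gas phase. The free molecules give a -51.8 kcal/mol reaction energy between the separate, relaxed molecules of the two sides, in electronic energy at ωB97M-V/def2-TZVP//B3LYP-D3(BJ)/def2-SVP in the gas phase. The blind forecast of -38.0 kcal/mol for the reaction energy in electronic energy between the separate, relaxed molecules of the two sides at ωB97M-V/def2-TZVP//B3LYP-D3(BJ)/def2-SVP in the gas phase was 13.8 kcal/mol too high.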